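`O=c1o[cH:6][cH:9][c:5](-c2ccccc2)[cH:2]1.CS[C:1]#[CH:7]>>CS[C:1]1=[CH:7][C@H:6]2OC(=O)[C@@H:2]1[C:5](c1ccccc1)=[CH:9]2`

`O=c1o[cH:6][cH:9][c:5](C(F)(F)F)[cH:2]1.CS[C:1]#[CH:7]>>CS[C:1]1=[CH:7][C@H:6]2OC(=O)[C@@H:2]1[C:5](C(F)(F)F)=[CH:9]2`

The pair shown is made of two reactions of a single class: from left to right as drawn, a Diels-Alder reaction of a 2-pyrone with an alkyne each time.

Both reactions take the same alkyne, with a methylthio group on C1 and a hydrogen on C7, and in each it stands on the left-hand side beside a pyrone ring. In that six-membered ring the ring oxygen joins the carbonyl carbon to C6, and C6, C9, C5 and C2 lead back round to the carbonyl carbon. The right-hand side of each reaction is a single bridged bicyclic lactone with C2 and C6 as its bridgeheads. It has two bonds that the left-hand side lacks: C2-C1 forms and C6-C7 forms. The triple bond between C1 and C7 is a double bond on the right-hand side. C2-C5 drops to a single bond, C9-C6 drops to a single bond, and C5-C9 rises to a double bond. No bond between labelled atoms is gone. The one group that changes is the substituent on C5: the phenyl member carries a phenyl group there, the trifluoromethyl member a trifluoromethyl group. On the left-hand side this group sits on a ring carbon next to C2, the carbon that takes the new bond to C1, and C9 stands between C5 and C6. On the right-hand side it sits on a carbon of the C5-C9 double bond, bonded to the bridgehead C2.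

The four numbers rest on the structures optimised at B3LYP-D3(BJ)/def2-SVP; either member's reaction energy is a difference between the separate, relaxed molecules of the two sides: right-hand side less left-hand side; what is compared throughout is the electronic reaction energy in the gas phase; reaction energies are ranked with their signs, the more negative being the lower, and not ranked at 1.0 kcal/mol or less apart.

At M06-2X/def2-TZVP the reaction energy of the phenyl member is -37.5 kcal/mol and that of the trifluoromethyl member -39.0 kcal/mol; the trifluoromethyl member's reaction energy is the lower of the two, by 1.5 kcal/mol.

At ωB97M-V/def2-TZVP the phenyl member shows a reaction energy of -42.3 kcal/mol, the trifluoromethyl member one of -43.8 kcal/mol: the trifluoromethyl member is lower in reaction energy by 1.5 kcal/mol.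

On paper, the trifluoromethyl member's reaction forwards and the phenyl member's backwards add up to an exchange, whose energy is the trifluoromethyl member's reaction energy less the phenyl member's.

From M06-2X/def2-TZVP to ωB97M-V/def2-TZVP, -4.8 kcal/mol is the shift of the phenyl member's reaction energy and -4.8 kcal/mol that of the trifluoromethyl member's; the difference is -1.5 kcal/mol both times: unchanged to the tenth.

In this class, where 533 pairs of 315 reactions are counted, the median shift of a reaction energy is 4.8 kcal/mol in size, the median change of a difference 0.5 kcal/mol; eight in ten differences change by 0.8 kcal/mol or less; a lower member is named at M06-2X/def2-TZVP in 421 pairs; at ωB97M-V/def2-TZVP that member stays lower in 389, gives way in none, and the call is too close in 32; this pair is part of that count.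

Given a further pair from this class, estimate the difference at ωB97M-V/def2-TZVP by the one at M06-2X/def2-TZVP; eight times out of ten the two lie within 0.8 kcal/mol; the lower member stays the lower in 389 of 421 pairs that can be ranked; single reaction energies are shifted at least twice as much, 4.8 kcal/mol against 0.5 kcal/mol in the median; the counts compare one setting with the other and give no verdict on either level.

In this pair the difference is the same to the tenth at both settings, within the rule's 0.8 kcal/mol; at M06-2X/def2-TZVP as at ωB97M-V/def2-TZVP, the lower reaction energy belongs to the trifluoromethyl member.

How often such an estimate holds was counted on some computed cases of the class; for further cases it may hold less often.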